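`O=[C:3]=[CH:7]Cl.C[CH:1]=[O:5]>>C[C@H:1]1[C@H:7](Cl)[C:3](=O)[O:5]1`

`O=[C:3]=[CH:7]F.C[CH:1]=[O:5]>>C[C@@H:1]1[C@@H:7](F)[C:3](=O)[O:5]1`

Read from left to right, both reactions drawn here are of one class: each is a [2+2] cycloaddition of a ketene with a carbonyl compound to a beta-lactone.

One atom separates the two structures: the chlorine on C7 of the chloro member is replaced by fluorine on C7 of the fluoro member. Each reaction pairs a halogen-bearing ketene with acetaldehyde. In the ketene, the central carbon C3 carries a doubly bonded oxygen and is doubly bonded to C7, which also holds one hydrogen. In acetaldehyde, the carbonyl carbon C1 carries a methyl group and a hydrogen and is doubly bonded to O5. In both members, two bonds form: C7-C1 and C3-O5. No bond breaks outright: C7-C3 drops to a single bond, and C1-O5 drops to a single bond. The changed halogen sits directly on C7, an atom that gains a bond. Each product is a beta-lactone with a four-membered ring. Its ring atoms run C1, C7, C3, O5; C3 keeps its carbonyl oxygen outside the ring, C1 bears the methyl group, and C7 bears the halogen.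

No structure is optimised anew for either level: the geometries are those of B3LYP-D3(BJ)/def2-SVP; every barrier below is an electronic energy in the gas phase; for either member a barrier is the height above the separated molecules; a gap is called only where it is larger than 1.0 kcal/mol.

At B3LYP/def2-SVP the calculation gives 16.2 kcal/mol for the chloro member and 11.2 kcal/mol for the fluoro member; the fluoro member's is the lower by 5.0 kcal/mol.

At B3LYP-D3(BJ)/def2-SVP, the chloro member has a barrier of 12.2 kcal/mol and the fluoro member one of 7.6 kcal/mol; between the two lies a gap of 4.6 kcal/mol, the fluoro member being the lower.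

The barriers move by -4.0 kcal/mol for the chloro member and by -3.6 kcal/mol for the fluoro member between B3LYP/def2-SVP and B3LYP-D3(BJ)/def2-SVP; the gap, the fluoro member's barrier less the chloro member's, goes from -5.0 kcal/mol to -4.6 kcal/mol: a move of 0.4 kcal/mol.

With 461 pairs of 357 reactions of this class counted, barriers move by 5.6 kcal/mol in the median, gaps by 0.7 kcal/mol, each taken without its sign; in eight of ten pairs the gap moves by 1.4 kcal/mol at most; where the gap is called at B3LYP/def2-SVP, in 356 pairs, the order holds at B3LYP-D3(BJ)/def2-SVP in 318, turns in 1 and is too close to call in 37; the count holds this pair too.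

With a further pair of the class in view, the gap at B3LYP/def2-SVP carries over to B3LYP-D3(BJ)/def2-SVP as it is, within 1.4 kcal/mol in eight cases of ten; against a gap's 0.7 kcal/mol, a barrier's own median move is 5.6 kcal/mol: twice as much or more; the 1.4 kcal/mol comes from the spread of the gaps' moves and holds nothing of the error of either level.

Here the gap moves by 0.4 kcal/mol and so lies within the 1.4 kcal/mol that eight of ten keep; the pair's order holds: the fluoro member has the lower barrier at B3LYP/def2-SVP and at B3LYP-D3(BJ)/def2-SVP.

How often such an estimate holds was counted on some computed cases of the class; for further cases it may hold less often.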